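The forecaster could see the drawn structures, the bonds that change, the level of theory and the medium, and it could see no number of the calculation. The step as drawn is `CC(=O)OC[CH:2]=[O+:5][BH3-:8]>>CC(=O)OC[CH2:2][O:5][BH2:8]`.

As drawn, from left to right, this step is a hydride shift from boron to carbon in the Lewis adduct of a borane and a carbonyl compound.

What do the structures show? In the reactant, B8 carries H8 and is bound to O5, and O5 is double-bonded to C2. The formal charges stand on O5, positive, and on B8, negative. The ester oxygen sits on the methylene next to C2. Two bonds are marked as changing: H8-C2 forms and B8-H8 breaks. B8 stays on O5 in the product.

What might one infer from this alone? The forecaster reasoned that boron on the carbonyl oxygen should leave C2 strongly electrophilic. It expected the inductive pull of the ester group to deplete C2 further and to trim the barrier. The forecaster judged that the boron should be a good hydride donor that needs no activation. The forecaster concluded that such a donor, such an acceptor and a large driving force should give an early transition state. The boron-hydrogen bond should be stretched only modestly, and the hydrogen should still stand away from carbon. The forecaster thought the small cyclic arrangement of the shift should be the main cost of the barrier. It guessed a length for each of the two bonds and a value for the barrier.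

How far has H8 moved from boron at the saddle point? The calculation starts from a B8-H8 distance of 1.23 Å at the reactant end of the path. The optimised saddle point has a B8-H8 distance of 1.25 Å at the transition state. The forecast of 1.34 Å for B8-H8 is 0.09 Å longer than the calculated value and counts as a hit.

And how close has H8 come to carbon? The path ends with an H8-C2 distance of 1.10 Å at the product end of the path. The optimised saddle point has an H8-C2 distance of 2.02 Å at the transition state. The forecast of 1.42 Å for H8-C2 is 0.60 Å shorter than the calculated value.

Where on the path does the saddle point lie? Charges are IAO charges and bond orders are Wiberg bond orders in the IAO basis, at B3LYP-D3(BJ)/def2-SVP. The computed structure has H8-C2 with a bond order of 0.08 at the transition state and B8-H8 with a bond order of 0.85. H8-C2 has made 8% of its change in bond order, and B8-H8 has made 13% of its change in bond order. On average the two forming and breaking bonds stand at 11% of their change in bond order, with a synchronicity of 0.77 at the transition state. Around O5 the calculation adds C2-O5 with a bond order of 1.49 at the transition state and B8-O5 with a bond order of 0.57. Along the path the bonds change in one stage. The blind forecast that the transition state would be early holds: the saddle point is early.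

What remains is the energy of the step. Energies are given in electronic energy at ωB97M-V/def2-TZVP//B3LYP-D3(BJ)/def2-SVP in the gas phase, unless something else is named, and a barrier is counted from the minimum at the reactant end of the path. The step comes with a -40.5 kcal/mol reaction energy in electronic energy between the minima at the two ends of the path at ωB97M-V/def2-TZVP//B3LYP-D3(BJ)/def2-SVP in the gas phase. For the climb, the calculation arrives at a 12.8 kcal/mol barrier in electronic energy above the minimum at the reactant end of the path at ωB97M-V/def2-TZVP//B3LYP-D3(BJ)/def2-SVP in the gas phase. The blind forecast of 7.0 kcal/mol for the barrier in electronic energy above the minimum at the reactant end of the path at ωB97M-V/def2-TZVP//B3LYP-D3(BJ)/def2-SVP in the gas phase lies 5.8 kcal/mol under the calculated value.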